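Two bonds have to be made in `N#Cc1cccc([C:7]#[N+:6][O-:9])c1.C[C:3](F)=[CH2:5]>>C[C@:3]1(F)[O:9][N:6]=[C:7](c2cccc(C#N)c2)[CH2:5]1`: C7-C5 and O9-C3. The step drawn here, read from left to right, is a 1,3-dipolar cycloaddition of a nitrile oxide to an alkene. One molecule, `N#Cc1cccc([C:7]#[N+:6][O-:9])c1`, is a benzene ring with two groups on it, the nitrile oxide unit and a cyano group, placed meta to each other. In the nitrile oxide unit, C7 is attached to the benzene ring and triple-bonded to N6, which carries a formal plus charge, and N6 is bonded to O9, which carries a formal minus charge. The other molecule, `[CH2:5]=[C:3](C)F`, is an alkene of three carbons. Its C3 carries a methyl group and a fluorine, and its C5 is a methylene end with two hydrogens. The pairing is end to end: the methylene end bonds to the carbon on the benzene ring, and the oxygen bonds to the carbon holding the fluorine. C5-C3 drops to a single bond. C7-N6, triple in the nitrile oxide, is a double bond in `C[C@@:3]1(F)[CH2:5][C:7](c2cccc(C#N)c2)=[N:6][O:9]1`, and the drawing of that product has no formal charges on N6 or O9. The product is a five-membered ring of O9, N6, C7, C5 and C3. In it, C3 is a stereocentre holding the methyl group, the fluorine, O9 and C5, and the drawing gives it one configuration. The structures are the gas-phase ones throughout, and a solvent model is laid on them in single-point calculations; as its zero a barrier has the separated molecules; the barriers told here are electronic energies, all at B3LYP-D3(BJ)/def2-SVP. This step has a barrier of 8.9 kcal/mol in the gas phase and one of 9.6 kcal/mol in a conductor-like polarizable continuum model of toluene, and the shift is +0.7 kcal/mol. Looking at all 1,540 counted steps of this class, the median of the shifts is +0.9 kcal/mol, and +0.5 kcal/mol to +1.5 kcal/mol is the span of eight in ten; this step, itself counted, lies within that span. If a further step of this class is in question, the estimate of the barrier in the conductor-like model of toluene is the value in the gas phase plus 0.9 kcal/mol; the margin that goes with the estimate is 0.6 kcal/mol, the span's greatest distance from the median; the margin speaks of the shift alone and leaves open whether the continuum model is right; with 0.6 kcal/mol of margin on 0.9 kcal/mol, eight cases of ten share the sign of the shift, while its size runs from +0.5 kcal/mol to +1.5 kcal/mol. Worked through for this step, 8.9 kcal/mol plus 0.9 kcal/mol equals 9.8 kcal/mol; the barrier computed in the conductor-like model of toluene is 9.6 kcal/mol; the gap, 0.2 kcal/mol, lies inside the margin; without the 0.9 kcal/mol of the rule the gap is 0.7 kcal/mol.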